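Set the trimethylsilyl member, `O=[C:4]=[C:8](Cl)Cl.C[Si](C)(C)[C:1]#[C:9]C(F)(F)F>>C[Si](C)(C)[C:1]1=[C:9](C(F)(F)F)[C:4](=O)[C:8]1(Cl)Cl`, beside the dimethoxymethyl member, `O=[C:4]=[C:8](Cl)Cl.COC(OC)[C:1]#[C:9]C(F)(F)F>>COC(OC)[C:1]1=[C:9](C(F)(F)F)[C:4](=O)[C:8]1(Cl)Cl`. Both begin with the ketene `O=C=C(Cl)Cl` and an alkyne that carries a trifluoromethyl group on C9. The two remaining members use the same ketene with other alkynes: `FC(F)(F)C#CC1OCCO1` in the 1,3-dioxolan-2-yl member and `FC(F)(F)C#CCc1ccccc1` in the benzyl member.

All four reactions make the same two new bonds: C8-C1 forms, and C4-C9 forms. C8 is the ketene carbon with two chlorines, and C4 is the ketene carbon with the oxygen. In the same step C8-C4 drops to a single bond, while C9-C1, triple in the alkyne, is drawn double in the product. Each product holds a four-membered carbon ring with a ketone in it.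

The variation sits on C1, directly on one of the alkyne carbons. In the trimethylsilyl member a silicon atom is bonded to C1, whereas the other three members have a carbon there. That carbon bears two oxygens in the dimethoxymethyl and 1,3-dioxolan-2-yl members, which form one group as drawn. In the 1,3-dioxolan-2-yl group those oxygens are tied into a five-membered ring, and in the dimethoxymethyl group each holds its own methyl. The benzyl member stands apart again, with a methylene between C1 and a phenyl ring.

How much does the group on C1 alter the climb to the transition state? For all energies here, unless something else is named, barriers are counted from the complex of the two partners and given in electronic energy, in the gas phase, at ωB97M-V/def2-TZVP//B3LYP-D3(BJ)/def2-SVP. Over the four members the calculation finds a range of 4.0 kcal/mol between the lowest and the highest value of the barrier in electronic energy above the complex of the two partners at ωB97M-V/def2-TZVP//B3LYP-D3(BJ)/def2-SVP in the gas phase in the series. Beside it stands a range of 2.8 kcal/mol between the lowest and the highest value of the barrier in electronic energy above the complex of the two partners at B3LYP-D3(BJ)/def2-SVP in the gas phase in the series. The members line up as follows: in rising order of the barrier in electronic energy above the complex of the two partners at ωB97M-V/def2-TZVP//B3LYP-D3(BJ)/def2-SVP in the gas phase: the trimethylsilyl member, 20.7 kcal/mol; the 1,3-dioxolan-2-yl member, 22.4 kcal/mol, and the benzyl member, 22.7 kcal/mol, about the same; the dimethoxymethyl member, 24.7 kcal/mol.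

Does the reaction energy vary along with the barrier? The ring closure in the silicon-bearing alkyne comes out with a reaction energy for the trimethylsilyl member of -46.5 kcal/mol in electronic energy between the minima at the two ends of the path at ωB97M-V/def2-TZVP//B3LYP-D3(BJ)/def2-SVP in the gas phase. Next comes a reaction energy for the dimethoxymethyl member of -52.4 kcal/mol in electronic energy between the minima at the two ends of the path at ωB97M-V/def2-TZVP//B3LYP-D3(BJ)/def2-SVP in the gas phase. The ring-bearing group on C1 gives a reaction energy for the 1,3-dioxolan-2-yl member of -53.2 kcal/mol in electronic energy between the minima at the two ends of the path at ωB97M-V/def2-TZVP//B3LYP-D3(BJ)/def2-SVP in the gas phase. Also computed is a reaction energy for the benzyl member of -51.8 kcal/mol in electronic energy between the minima at the two ends of the path at ωB97M-V/def2-TZVP//B3LYP-D3(BJ)/def2-SVP in the gas phase.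

The saddle points themselves are the next thing to examine. Charges are IAO charges and bond orders are Wiberg bond orders in the IAO basis, at B3LYP-D3(BJ)/def2-SVP. Where on the path does each saddle point stand? The transition state is early in all four members. How far have the new bonds come there? On average the two forming bonds stand at 24% of their change in bond order at the transition state of the trimethylsilyl member, and on average the two forming bonds stand at 25% of their change in bond order at the transition state of the dimethoxymethyl member. For the other two, on average the two forming bonds stand at 25% of their change in bond order at the transition state of the 1,3-dioxolan-2-yl member, and on average the two forming bonds stand at 26% of their change in bond order at the transition state of the benzyl member.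

Which of the two new bonds has come further? At the transition state of the trimethylsilyl member, C4-C9 is further along than C8-C1, and C4-C9 is further along than C8-C1 at the transition state of the dimethoxymethyl member. Likewise, C4-C9 is further along than C8-C1 at the transition state of the 1,3-dioxolan-2-yl member, and C4-C9 is further along than C8-C1 at the transition state of the benzyl member.

How evenly do the two bonds change? The optimised structures carry a synchronicity of 0.38 at the transition state of the trimethylsilyl member and a synchronicity of 0.38 at the transition state of the dimethoxymethyl member. Beside them stand a synchronicity of 0.36 at the transition state of the 1,3-dioxolan-2-yl member and a synchronicity of 0.33 at the transition state of the benzyl member.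

What charge rests on the atom that holds the varied group? The four structures line up like this: in rising order of the charge on C1 at the transition state: the trimethylsilyl member, -0.16 e; the 1,3-dioxolan-2-yl member, 0.08 e, and the dimethoxymethyl member, 0.09 e, about the same; the benzyl member, 0.14 e. What of the ketene carbons in the two members taken up at the start? The trimethylsilyl structure has C8 with a charge of -0.21 e at the transition state of the trimethylsilyl member and C4 with a charge of 0.32 e. The dimethoxymethyl structure has C8 with a charge of -0.18 e at the transition state of the dimethoxymethyl member and C4 with a charge of 0.31 e.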